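Look at the two molecules before anything else. The first is `C=[CH2:7]`, two carbons joined by a double bond, and the atom you need to watch is C7 with its hydrogen H7. The second is `NO[C:6](N)=[O:2]`. Its carbon C6 carries three things: the doubly bonded oxygen O2, an amino group, and an oxygen that bears a further amino group. The product is `C=CC(N)(O)ON`, and the whole step with its labels reads `C=[CH2:7].NO[C:6](N)=[O:2]>>C=[CH:7][C:6](N)(ON)[OH:2]`.

What has to happen? C6-C7 forms and O2-H7 forms, while C7-H7 breaks. C6-O2 drops to a single bond. The double bond between the two carbons of the first molecule is drawn the same on both sides. Count the reacting atoms, C6, C7, H7 and O2, and you see that they close a ring of four atoms at the transition state.

Suppose you had only these drawings. A forecaster in that position expected a very high barrier. It reasoned that the ring of four atoms would force the moving hydrogen into a bent place between carbon and oxygen. It thought that nothing in the orbitals would help such a ring. The forecaster argued that the amino group and the oxygen substituent on C6 should feed lone-pair density into the carbon-oxygen double bond, so that attack by the alkene would be harder still. On the sequence, the forecaster reasoned that the carbon-carbon bond should develop first and should leave H7 more protic. It pictured H7 hopping to the oxygen afterwards, which should give a path with one transition state but two stages. The forecaster judged that the saddle point would be central, since it thought the carbon-carbon bond would be fairly developed there and the hydrogen only midway.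

Now walk the path yourself. Two conventions come beforehand: what follows is electronic energy at B3LYP-D3(BJ)/def2-SVP in the gas phase wherever nothing else is named, with each barrier counted from the complex of the two partners, and by bond order is meant the Wiberg bond order in the IAO basis.

Where do the four atoms stand at the reactant end? Look at H7 and at its two neighbours: 2% into the stretch of the path in which the bonds change, the electronic energy at B3LYP-D3(BJ)/def2-SVP in the gas phase stands at 24.0 kcal/mol above the complex of the two partners; C6-C7 is 2.44 Å long (bond order 0.02), O2-H7 is 1.66 Å long (0.05), C7-H7 is 1.08 Å long (0.87).

How high is the top? The calculation gives a 74.5 kcal/mol barrier in electronic energy above the complex of the two partners at B3LYP-D3(BJ)/def2-SVP in the gas phase. Beside it stands a 76.5 kcal/mol barrier in electronic energy above the complex of the two partners at ωB97M-V/def2-TZVP//B3LYP-D3(BJ)/def2-SVP in the gas phase. On the height, the blind forecast of 65.0 kcal/mol for the barrier in electronic energy above the complex of the two partners at B3LYP-D3(BJ)/def2-SVP in the gas phase lies 9.5 kcal/mol under the calculated value.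

And where along the way is that top? The transition state comes at 35% of the stretch of the path in which the bonds change. The blind forecast that the transition state would be central holds: judged by how far the bond changes have come, the transition state is central.

Next ask about the hydrogen, which gives up one partner and takes another. For these two bonds, along the path C7-H7 and O2-H7 change together. Turning to the carbon-carbon bond and the sequence: the blind forecast that C6-C7 would change before O2-H7 along the path stays open: the calculation does not settle it. As for the shape of the path, the forecast that the path would run in two stages does not hold: the path has a single stage.

Finally go to the product end and look at the same three distances again: 99% into the stretch of the path in which the bonds change, the electronic energy at B3LYP-D3(BJ)/def2-SVP in the gas phase stands at 35.7 kcal/mol above the complex of the two partners; C6-C7 is 1.81 Å long (bond order 0.83), O2-H7 is 0.96 Å long (0.84), C7-H7 is 2.30 Å long (0.01).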